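`C[C@H]1[C@H](C(C)(C)C)N(C(C)(C)C)[C@@H](C(C)(C)C)C[C:5]1=[O:1].[IrH+:6]<-1<-2<-3<-4<-5(<-[c]6([c]4(C)[c-]1(C)[c]2(C)[c]36C)C)[N:7](CC[NH2:3]5)S(C)(=O)=O`

I begin at the metal, Ir6, and take in the step: `C[C@H]1[C@H](C(C)(C)C)N(C(C)(C)C)[C@@H](C(C)(C)C)C[C:5]1=[O:1].[IrH+:6]<-1<-2<-3<-4<-5(<-[c]6([c]4(C)[c-]1(C)[c]2(C)[c]36C)C)[N:7](CC[NH2:3]5)S(C)(=O)=O>>C[C@H]1[C@H](C(C)(C)C)N(C(C)(C)C)[C@@H](C(C)(C)C)C[C@H:5]1[OH:1].[Ir+:6]1<-2<-3<-4<-5(<-[c]6([c]2(C)[c-]5([c]3([c]64C)C)C)C)[NH:3]CC[N:7]1S(=O)(C)=O`

The ligands on Ir6 at the start include pentamethylcyclopentadienyl and a mesylated ethylenediamine. H6 sits on Ir6, and H3 sits on N3. Both N3 and N7 hold the metal. The partner is a piperidine ring with C5 as its ketone carbon, O1 on C5, and a methyl group on the carbon beside C5. I find tert-butyl groups on the ring nitrogen and on both carbons beside it. The step is the reduction of a carbonyl group by an iridium hydride and the amine bound beside it. By the drawing, C5-H6 and O1-H3 form while Ir6-H6 and N3-H3 break. Coordinates and energies were produced by the neural network potential OrbMol v2. The whole is neutral, as the charges drawn on the metal and on its ring cancel. The two molecules make up a single complex at the start and at the end.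

The forecaster had the drawing, the kind of step, the method and a note on the starting form, and no number. The forecaster judged H6 fairly hydridic, fed by the electron-rich ring of methyl-bearing carbons, and mistakenly took the mesyl group on N7 to ease the loss of the hydride by letting that nitrogen donate into the metal, when in fact mesyl withdraws electrons and weakens that donation. It read H3 on N3 as acidic enough to form a hydrogen bond to O1, and it pictured a single asynchronous concerted step in which the hydride led and the proton lagged. The forecaster mistakenly thought the saturated ring ketone less electrophilic than an aryl one, though such a saturated ketone is usually the more electrophilic, and it judged the hindrance around C5 moderate, with the tert-butyl groups mostly away from that carbon. It priced the barrier from a hydrogen-bonded start, with nothing around the complex to stabilise charge separation. It weighed the carbonyl reduction against the lost iridium-hydrogen and nitrogen-hydrogen bonds, and it called the step slightly uphill, given ring crowding in the alcohol and the unsaturated metal. At the transition state it placed the hydride about midway, still nearer the metal.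

Now I open the calculation. OrbMol v2 aims to copy ωB97M-V/def2-TZVPD; a small network trained at that level on similar steps corrected the electronic energies. Zero-point energy is not part of the electronic energies, while a hydrogen moves in this step. Gas-phase electronic energy is meant, counted from the starting minimum. I read a 28.4 kcal/mol barrier. The start is one located arrangement of the partners, in one conformer, which need not be the lowest. For the barrier the forecast came to 13.0 kcal/mol, 15.4 kcal/mol too low. The step ends 11.6 kcal/mol above its start. For the end minus the start the guess was 4.0 kcal/mol, 7.6 kcal/mol too low. That leaves 16.8 kcal/mol for the reverse step.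

I follow the hydride next. Ir6-H6 goes from 1.60 Å at the outset to 1.89 Å at the top. For Ir6-H6 at the saddle the guess was 1.74 Å, 0.15 Å too short. C5-H6 passes from 1.24 Å at the top to 1.10 Å at the finish. The guess for C5-H6 at the saddle, 1.50 Å, proved 0.26 Å too long. The angle Ir6-H6-C5 is 147° at the top. The hydride still bridges metal and carbon at the transition state, nearer to carbon, while the proton is on the move.

Then I turn to the proton. N3-H3 is 1.02 Å at the outset and 1.19 Å at the top. At the finish O1-H3 is 0.98 Å. No length is given for O1-H3 at the transition state, where the method is less sure. The angle N3-H3-O1 is 163° at the top.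

I finish with the remaining atoms. O1-C5 runs from 1.22 Å through 1.33 Å at the top to 1.42 Å. Ir6-N3 is 2.15 Å at the outset, 2.10 Å at the top and 1.98 Å at the finish. At the outset Ir6-N7 is 2.12 Å, at the top 2.09 Å, at the finish 2.02 Å.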